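Let us begin with what the forecaster could see, and what it could not. On the board it had the structures, the bonds that change, the level and the medium. It had no number from the calculation, so how high the climb is and how long the two new bonds are at the saddle point stayed hidden from it. We write the step up as it stood there: `[CH2:4]=[NH+:8][CH2-:7].c1coc(C[C:3]#[CH:9])n1>>c1coc(C[C:3]2=[CH:9][CH2:4][NH:8][CH2:7]2)n1`.

As drawn, from left to right, this step is a 1,3-dipolar cycloaddition of an azomethine ylide to an alkyne.

Partner A is `[CH2:4]=[NH+:8][CH2-:7]`, which bears C4, C7 and N8, and partner B is `[CH:9]#[C:3]Cc1ncco1`, which bears C3 and C9.

Let us read the drawing slowly, the way anyone at this board would. C4 and C7 are the two carbons on either side of N8. C4 is drawn double to N8, N8 carries the positive charge, and C7 carries the negative one. C9 is the terminal carbon of the triple bond. C3 is the internal carbon, and one methylene carbon links it to the oxazole ring. Two bonds form, C4-C9 and C7-C3, and they close a ring of five atoms: C3, C9, C4, N8 and C7. C4-N8 drops to a single bond, and the triple bond between C3 and C9 ends up drawn double. The oxazole ring is drawn the same on both sides of the arrow.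

Now we follow the forecaster from those drawings alone. The forecaster reasoned that so plain a ylide would be very reactive, with a small gap to the pi system of the alkyne, so the barrier should be low. The forecaster judged that the saturated carbon would insulate the oxazole ring from the triple bond. It expected alkyl donation to nudge the barrier up a little. The forecaster argued that any difference between the two forming bonds would come from the alkyne, because the ends of the ylide were equivalent. It reasoned that C9 would have the larger orbital coefficient, and it expected C4-C9 to be the shorter of the two distances at the saddle point. The forecaster concluded that a strongly exothermic step with so small a barrier should have an early transition state with both forming bonds still long.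

With that on the board, we turn to the calculation. The setting, unless another is named: electronic energy, B3LYP-D3(BJ)/def2-TZVP//B3LYP-D3(BJ)/def2-SVP, the gas phase, with a barrier measured from the complex of the two partners.

We take the height of the climb. The calculation gives a barrier of 9.7 kcal/mol in electronic energy above the complex of the two partners at B3LYP-D3(BJ)/def2-TZVP//B3LYP-D3(BJ)/def2-SVP in the gas phase. The blind forecast of 8.0 kcal/mol for the barrier in electronic energy above the complex of the two partners at B3LYP-D3(BJ)/def2-TZVP//B3LYP-D3(BJ)/def2-SVP in the gas phase came out 1.7 kcal/mol too low, which counts as a hit.

Across the whole step we have a reaction energy that comes to -69.8 kcal/mol in electronic energy between the minima at the two ends of the path at B3LYP-D3(BJ)/def2-TZVP//B3LYP-D3(BJ)/def2-SVP in the gas phase. What of the path between those ends? The path has a single stage.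

What does reaching the saddle point cost each partner? The electronic distortion energy of partner A at B3LYP-D3(BJ)/def2-SVP in the gas phase, 4.1 kcal/mol, is smaller than that of partner B, 6.0 kcal/mol. Beside these stands an electronic interaction energy of -12.5 kcal/mol between the two distorted partners at the transition state at B3LYP-D3(BJ)/def2-SVP in the gas phase.

Next we set the frontier orbitals of the separate partners crosswise. The gap from the HOMO of partner A to the LUMO of partner B at B3LYP-D3(BJ)/def2-SVP, 4.0 eV, is smaller than the gap from the HOMO of partner B to the LUMO of partner A at B3LYP-D3(BJ)/def2-SVP, 7.0 eV.

Does charge pass from one partner to the other? Charges are IAO charges and bond orders are Wiberg bond orders in the IAO basis, at B3LYP-D3(BJ)/def2-SVP. Partner A has given up 0.13 e of charge at the transition state, and partner B has taken up 0.13 e of charge at the transition state.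

Now the two distances on the board. The optimised saddle point has a C4-C9 distance of 2.55 Å at the transition state. The forecast of 2.20 Å for C4-C9 came out 0.35 Å too short.

On the substituted carbon's side we find a C7-C3 distance of 2.50 Å. The forecast of 2.32 Å for C7-C3 came out 0.18 Å too short.

That leaves the bonding at this point. Inside partner A we find C4-N8 with a bond order of 1.36 and N8-C7 with a bond order of 1.37, and inside partner B C9-C3 with a bond order of 2.67. The two new contacts show C4-C9 with a bond order of 0.20 and C7-C3 with a bond order of 0.19. At the transition state, C4-C9 and C7-C3 are about equally far along. How far have they come? The two forming bonds have made 19% of their change in bond order on average at the transition state. The blind forecast that the transition state would be early holds: the saddle point is early.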